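The bonds to be made and broken stand in the reaction as drawn, `C[Si:9](C)(C)[N:8](c1ccc(F)cc1)[CH:2]=[O:6]>>C[Si:9](C)(C)[O:6]/[CH:2]=[N:8]/c1ccc(F)cc1`: Si9-O6 forms and Si9-N8 breaks. The step drawn here, read from left to right, is a 1,3-shift of a silyl group from nitrogen to oxygen. The reactant is a formamide. Its nitrogen, N8, carries three groups: the formyl carbon C2, a trimethylsilyl group through Si9, and an aryl ring. That ring is a benzene ring of six carbon atoms with a fluorine atom para to N8, and none of its bonds stands among those that change. Besides N8, Si9 carries three methyl groups, and these stay on silicon throughout the step. C2 carries one hydrogen, which also stays where it is, and it is joined to O6 by a double bond and to N8 by a single bond. In the reactant O6 is bonded to C2 alone, and it is the terminal atom of the chain N8, C2, O6 along which the silyl group passes. Neither species carries a formal charge, and the two are isomers: no atom enters or leaves. Two other bonds change their order. N8-C2 rises to a double bond, and C2-O6 drops to a single bond. The product is a silyl formimidate: O6 now bears Si9 and C2, N8 now bears C2 and the aryl ring, and O6 and the aryl ring stand trans across the new double bond as drawn. The geometries come from B3LYP-D3(BJ)/def2-SVP; the barriers, electronic energies in the gas phase, count from the reactant at its lowest located minimum. The barrier of this step: 20.3 kcal/mol at B3LYP-D3(BJ)/def2-SVP; 18.8 kcal/mol at ωB97M-V/def2-TZVP; the move, -1.5 kcal/mol. The 92 steps of its class computed alike show -2.1 kcal/mol in the median for that change, eight of ten between -3.6 kcal/mol and -1.5 kcal/mol: this step lies at the upper edge of that span. What to allow for on a next step of this class computed alike: 1.5 kcal/mol around the barrier at B3LYP-D3(BJ)/def2-SVP with the class's median added, as in eight of ten or more of these steps. For this step the sum is 18.2 kcal/mol and the barrier at ωB97M-V/def2-TZVP 18.8 kcal/mol: 0.6 kcal/mol apart, within the allowance; without the median added the miss is 1.5 kcal/mol; this step is one of the 92 steps counted.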